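Question: for `[CH:2]#[N+:5][O-:3].COC(=O)[C:9](NC(C)=O)=[CH2:4]>>COC(=O)[C@:9]1(NC(C)=O)[CH:2]=[N:5][O:3][CH2:4]1`, how high is the barrier, and how far does its value differ from one level of theory to another?

Two bonds have to be made, C2-C9 and O3-C4, and no bond is drawn as broken outright. In the same step C2-N5 drops to a double bond and C9-C4 drops to a single bond. C2 and O3 are the two ends of the chain of C2, N5 and O3. C9 and C4 are the two carbons of the alkene: C9 carries the ester group and the acetylamino group, and C4 is a methylene end. As drawn, from left to right, this step is a 1,3-dipolar cycloaddition of a nitrile oxide to an alkene.

Two questions are open. What barrier and what reaction energy does the step have at the level of its geometries? And what do other levels give on those same geometries?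

Here the level is B3LYP-D3(BJ)/def2-SVP in the gas phase, energies are told in electronic energy and a barrier is measured from the separated molecules, save where something else is named. The saddle point and the minima on both sides were optimised at this level, and each further level below is a single point on those geometries. At the saddle point the reacting atoms form a ring of five atoms. The structure is s-trans: the non-reacting carbonyl group on C9 has its oxygen on the side of its bond to C9 away from the double bond C9-C4.

For this saddle point the calculation finds a 14.4 kcal/mol barrier at B3LYP-D3(BJ)/def2-SVP in the gas phase, in electronic energy, above the separated molecules. The step as a whole comes out with a reaction energy of -32.6 kcal/mol at B3LYP-D3(BJ)/def2-SVP in the gas phase, in electronic energy, between the separate, relaxed molecules of the two sides.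

Now the single points, one name after another. The first yields an 18.9 kcal/mol barrier at B3LYP/6-31G(d)//B3LYP-D3(BJ)/def2-SVP in the gas phase, in electronic energy, above the separated molecules. For the whole step it has a reaction energy of -31.1 kcal/mol at B3LYP/6-31G(d)//B3LYP-D3(BJ)/def2-SVP in the gas phase, in electronic energy, between the separate, relaxed molecules of the two sides. What is the shift in the barrier? With B3LYP-D3(BJ)/def2-SVP as the reference, B3LYP/6-31G(d)//B3LYP-D3(BJ)/def2-SVP gives a barrier, counted from the separated molecules, that is 4.5 kcal/mol higher, in electronic energy in the gas phase.

On the same structures the second single point comes to a 14.3 kcal/mol barrier at PBE0-D3(BJ)/def2-SVP//B3LYP-D3(BJ)/def2-SVP in the gas phase, in electronic energy, above the separated molecules. The step as a whole then stands at a reaction energy of -39.1 kcal/mol at PBE0-D3(BJ)/def2-SVP//B3LYP-D3(BJ)/def2-SVP in the gas phase, in electronic energy, between the separate, relaxed molecules of the two sides. And the shift here? With B3LYP-D3(BJ)/def2-SVP as the reference, PBE0-D3(BJ)/def2-SVP//B3LYP-D3(BJ)/def2-SVP moves the barrier, counted from the separated molecules, by no more than 0.1 kcal/mol, in electronic energy in the gas phase: the two values count as about the same.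

Two further single points remain. The third delivers a 19.2 kcal/mol barrier at ωB97X-D/6-311+G(d,p)//B3LYP-D3(BJ)/def2-SVP in the gas phase, in electronic energy, above the separated molecules. Its value for the whole step is a reaction energy of -37.4 kcal/mol at ωB97X-D/6-311+G(d,p)//B3LYP-D3(BJ)/def2-SVP in the gas phase, in electronic energy, between the separate, relaxed molecules of the two sides. Its shift can be stated in the same way: with B3LYP-D3(BJ)/def2-SVP as the reference, ωB97X-D/6-311+G(d,p)//B3LYP-D3(BJ)/def2-SVP gives a barrier, counted from the separated molecules, that is 4.8 kcal/mol higher, in electronic energy in the gas phase.

The fourth provides a 20.9 kcal/mol barrier at ωB97X-D/def2-TZVP//B3LYP-D3(BJ)/def2-SVP in the gas phase, in electronic energy, above the separated molecules. For the whole step it arrives at a reaction energy of -35.6 kcal/mol at ωB97X-D/def2-TZVP//B3LYP-D3(BJ)/def2-SVP in the gas phase, in electronic energy, between the separate, relaxed molecules of the two sides. Its shift closes the answer: with B3LYP-D3(BJ)/def2-SVP as the reference, ωB97X-D/def2-TZVP//B3LYP-D3(BJ)/def2-SVP gives a barrier, counted from the separated molecules, that is 6.5 kcal/mol higher, in electronic energy in the gas phase.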